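What happens between these two molecules, which bonds change, and how high is the barrier?

Let us begin with the drawing: `CCC[C:3]#[N+:9][S-:2].c1csc([CH:5]=[CH2:7])c1>>CCC[C:3]1=[N:9][S:2][CH2:7][C@@H:5]1c1cccs1`. On the left, a propyl chain sits on C3, and C3 carries no hydrogen. On the right, C5 bears a thiophene ring and one hydrogen, and the ring is attached to C5 through the ring carbon next to the ring sulfur. C7 is the methylene end of the alkene and bears two hydrogens. The step drawn here, read from left to right, is a 1,3-dipolar cycloaddition of a nitrile sulfide to an alkene.

Now take each molecule in turn. The nitrile sulfide `CCC[C:3]#[N+:9][S-:2]` has an open chain of three reacting atoms: C3 is triply bonded to N9, and N9 is bonded to S2. N9 carries a formal positive charge and S2 a formal negative charge. The ends of this chain are C3 and S2. The alkene `[CH2:7]=[CH:5]c1cccs1` offers the double bond C5-C7, and its two carbons are the atoms that meet those two ends.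

Two bonds form. In C3-C5, the propyl-bearing carbon joins the carbon that bears the thiophene ring. In S2-C7, the sulfur of the chain joins the methylene end. C3-N9 drops to a double bond, and C5-C7 drops to a single bond.

The product `CCC[C:3]1=[N:9][S:2][CH2:7][C@@H:5]1c1cccs1` holds a new five-membered ring made of C3, N9, S2, C7 and C5, and the formal charges are gone. C3 now bears the propyl chain beside its double bond to N9, C5 is a stereocentre bearing the thiophene ring and one hydrogen, and C7 is a methylene group bonded to S2.

Counted from the complex of the two partners: electronic energies, gas phase, geometries from B3LYP-D3(BJ)/def2-SVP throughout. The two molecules first bind to a complex that lies 7.7 kcal/mol below them at M06-2X/def2-TZVP; from the separated molecules the saddle point stands at 7.7 kcal/mol: the barriers here count from the complex, where the climb starts. Between M06-2X/def2-TZVP and ωB97M-V/def2-TZVP this step's barrier moves by -1.2 kcal/mol: from 15.4 kcal/mol to 14.2 kcal/mol. The class's own record, 667 steps computed alike: a median move of -0.9 kcal/mol, eight of ten from -1.5 kcal/mol to -0.3 kcal/mol: this step lies inside that span. Add the class's median to a barrier at M06-2X/def2-TZVP: in eight of ten or more of these steps the sum lay within 0.6 kcal/mol of the barrier at ωB97M-V/def2-TZVP; on a next step of the class allow for as much. This step's own sum, 14.5 kcal/mol, misses its barrier at ωB97M-V/def2-TZVP by 0.3 kcal/mol: within the allowance; taken as it is, the barrier at M06-2X/def2-TZVP misses that at ωB97M-V/def2-TZVP by 1.2 kcal/mol; this step is itself among the 667 steps counted.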